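In `C1COC(/[CH:8]=[CH:4]\[CH2:2][N:9]=[N+:5]=[N-:1])O1>>C1COC([C@@H:8]([N:1]=[N+:5]=[N-:9])[CH:4]=[CH2:2])O1`, the bond N1-C8 has to form and the bond N9-C2 has to break. As drawn, from left to right, this step is a [3,3]-sigmatropic shift of an allylic azide (Winstein rearrangement). The reactant is a dioxolane, a five-membered ring of three carbon atoms and two oxygen atoms, whose carbon between the two oxygens carries one hydrogen and an open chain. In that chain C8 and C4 share a carbon-carbon double bond, drawn cis, and each bears one hydrogen; C8 is bonded to the ring and C4 to the methylene carbon C2. C2 holds the azide group through N9, and the nitrogen chain runs N9, N5, N1, with a formal positive charge on the central N5, a formal negative charge on the terminal N1, and N9 neutral. In the product, C8 is a stereocentre, drawn with one configuration, and its four partners are the ring carbon, one hydrogen, N1 and C4. N1 is neutral there, and the formal negative charge stands on N9, the terminal atom of the azide group. C4-C8 drops to a single bond and C2-C4 rises to a double bond, which makes a vinyl group on C8 with C2 as its methylene end. A reaction energy is the difference between the reactant and the product, each at its lowest located minimum; one set of geometries, optimised at B3LYP-D3(BJ)/def2-SVP, serves both levels; all energies are electronic energies in the gas phase. This step's reaction energy is -1.4 kcal/mol at M06-2X/def2-TZVP and -1.5 kcal/mol at ωB97M-V/def2-TZVP, a shift of -0.1 kcal/mol. For this class (108 counted steps), shifts run from -1.0 kcal/mol to -0.1 kcal/mol in eight cases of ten, with a median of -0.7 kcal/mol; this step is among those counted and lies at the upper end of that span. Given a further step of the class, the reaction energy at ωB97M-V/def2-TZVP is estimated as the one at M06-2X/def2-TZVP less 0.7 kcal/mol; 0.6 kcal/mol is the margin, as far as that span reaches from the median; the margin tells how well the one level can stand in for the other in this class, not how accurate either is. Worked on this step, -1.4 kcal/mol less 0.7 kcal/mol makes -2.1 kcal/mol; the calculation at ωB97M-V/def2-TZVP has -1.5 kcal/mol; the difference, 0.6 kcal/mol, is inside the margin.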